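`[F:4][C:2][F:5].CC(C)(CC#N)[C:8]#[CH:6]>>CC(C)(CC#N)[C:8]1=[CH:6][C:2]1([F:4])[F:5]`

`[F:4][C:2][F:5].CC(C)(c1ccccc1)[C:8]#[CH:6]>>CC(C)(c1ccccc1)[C:8]1=[CH:6][C:2]1([F:4])[F:5]`

The two reactions drawn here belong to one class: read from left to right, each is an addition of a singlet carbene to an alkyne (a cyclopropene forms).

The same carbene and the same kind of alkyne end serve in both the cyanomethyl member and the phenyl member. The carbene is difluorocarbene: C2 carries F4 and F5 and has no other bond. The alkyne is terminal: C6 bears a hydrogen, and C8 bears a quaternary carbon with two methyl groups on it. In both reactions two new bonds form, C2-C6 and C2-C8, and the drawing shows no bond breaking. C6-C8 is a triple bond in the alkyne and a double bond in the product. F4 and F5 stay on C2, and the hydrogen stays on C6. The one group that is changed is the fourth substituent on the quaternary carbon. In the cyanomethyl member it is a methylene carrying a cyano group; in the phenyl member it is a benzene ring joined through one of its carbons. That group stands on no reacting atom, with the quaternary carbon between it and C8. Each product is a cyclopropene with two fluorines on one ring carbon, and its ring is three-membered. That ring consists of C2, C6 and C8, and C8 keeps the quaternary carbon with the changed group.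

The two barriers have the same kind of zero: the separated molecules; all barriers here come from one level, B3LYP-D3(BJ)/def2-SVP, in the gas phase; no lower barrier is named where the two lie within 1.0 kcal/mol; both kinds of energy rest on the geometries computed at B3LYP-D3(BJ)/def2-SVP, and the harmonic frequencies are computed there too; for the free energies every molecule counts as an ideal gas at 1 atm and 298.15 K; at the saddle point the two molecules move as one: of two molecules' translation and rotation only one molecule's is left, and the free energy counts that loss where the electronic energy does not.

For the cyanomethyl member the barrier in electronic energy is 4.4 kcal/mol, for the phenyl member it is 5.7 kcal/mol: the cyanomethyl member has the lower barrier, by 1.3 kcal/mol.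

In free energy the calculation gives 16.1 kcal/mol for the cyanomethyl member and 17.4 kcal/mol for the phenyl member, a gap of 1.3 kcal/mol with the cyanomethyl member as the lower.

The barriers move by +11.7 kcal/mol for the cyanomethyl member and by +11.7 kcal/mol for the phenyl member between electronic energy and free energy; the gap, the phenyl member's barrier less the cyanomethyl member's, stays at +1.3 kcal/mol: unchanged to the tenth.

Among 79 counted pairs that 36 reactions of the class form, the same change of the kind of energy moves a barrier by 11.8 kcal/mol in the median and a pair's gap by 0.2 kcal/mol, sizes without sign; eight of ten gaps move by 0.5 kcal/mol or less; where the gap is called in electronic energy, in 33 pairs, the order holds in free energy in 30, turns in none and is too close to call in 3; this pair is among those counted.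

For a further pair of this class, carry the gap over from electronic energy to free energy unchanged and allow 0.5 kcal/mol, which covers eight cases of ten; the barriers themselves move at least twice as far: 11.8 kcal/mol in the median against 0.2 kcal/mol; these numbers leave aside how near the harmonic treatment comes to the truth.

Worked on this pair: a move of 0.0 kcal/mol, within the allowance of 0.5 kcal/mol; and the order stands: the lower barrier is the cyanomethyl member's in electronic energy and in free energy.

How often such an estimate holds was counted on some computed cases of the class; for further cases it may hold less often.

Outside that comparison, on the same geometries, the more reliable ωB97M-V/def2-TZVP gives electronic barriers of 11.4 kcal/mol for the cyanomethyl member and 12.2 kcal/mol for the phenyl member.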